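`COC/[CH:6]=[CH:7]/[CH2:8][O:5][C:9]#[N:2]>>COC[C@H:6]([CH:7]=[CH2:8])[N:2]=[C:9]=[O:5]` and `c1ccc(/[CH:6]=[CH:7]/[CH2:8][O:5][C:9]#[N:2])cc1>>c1ccc([C@H:6]([N:2]=[C:9]=[O:5])[CH:7]=[CH2:8])cc1`.

The two reactions drawn here belong to one class: read from left to right, each is a [3,3]-sigmatropic rearrangement of an allylic cyanate or thiocyanate to an isocyanate or isothiocyanate.

What stays the same in both reactions is the reacting core. A cyanate group sits on the methylene carbon C8: O5 is bonded to C8 and to C9, and C9 is triple-bonded to N2. C8 is bonded to C7, and C7 is double-bonded to C6. So each starting molecule is an allylic cyanate. For the methoxymethyl member and the phenyl member alike, N2-C6 forms and O5-C8 breaks. In the same step, C9-O5 rises to a double bond, C8-C7 rises to a double bond, C7-C6 drops to a single bond, and the triple bond N2-C9 becomes a double bond. At the transition state the reacting atoms form a ring of six atoms.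

The one changed group is on C6, the atom that takes up the new bond to N2, which puts it directly on a reacting atom. The methoxymethyl member carries a methoxymethyl group there, and the phenyl member carries a phenyl ring. Each product is an isocyanate: C9 is double-bonded to N2 and to O5, and C6 bears N2, one hydrogen, the varied group and a vinyl group made up of C7 and C8.

Each structure is the one optimised at B3LYP-D3(BJ)/def2-SVP, whatever the level of its energy; gaps of 1.0 kcal/mol or less are left uncalled; the kind of energy and the medium stay the same throughout: electronic energy, in the gas phase; the zero of both barriers is the reactant at its lowest located minimum.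

The methoxymethyl member's barrier stands at 21.8 kcal/mol and the phenyl member's at 20.6 kcal/mol at M06-2X/def2-TZVP; the gap is 1.2 kcal/mol, and the lower barrier is the phenyl member's.

For the methoxymethyl member the barrier at ωB97M-V/def2-TZVP is 18.9 kcal/mol, for the phenyl member it is 18.0 kcal/mol; the gap, 0.9 kcal/mol, is too close to call.

The change from M06-2X/def2-TZVP to ωB97M-V/def2-TZVP moves the methoxymethyl member's barrier by -2.9 kcal/mol and the phenyl member's by -2.6 kcal/mol; the phenyl member's barrier less the methoxymethyl member's makes a gap of -1.2 kcal/mol before the change and of -0.9 kcal/mol after, a move of 0.3 kcal/mol.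

Among 206 counted pairs that 148 reactions of the class form, 2.4 kcal/mol is the median size of a barrier's move and 0.2 kcal/mol that of a gap's; eight of ten gaps move by 0.3 kcal/mol or less; where the gap is called at M06-2X/def2-TZVP, in 139 pairs, the order holds at ωB97M-V/def2-TZVP in 134, turns in none and is too close to call in 5; this pair is one of those counted.

Turning to a further pair of the class, the gap at M06-2X/def2-TZVP carries over to ωB97M-V/def2-TZVP as it is, within 0.3 kcal/mol in eight cases of ten; the barriers themselves move at least twice as far: 2.4 kcal/mol in the median against 0.2 kcal/mol; these numbers are on the change of level alone, not on how true either level is.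

This pair's gap moves by 0.3 kcal/mol, within the allowance of 0.3 kcal/mol; the pair's order, called at M06-2X/def2-TZVP, comes too close to call at ωB97M-V/def2-TZVP.

How often such an estimate holds was counted on some computed cases of the class; for further cases it may hold less often.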